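`C[CH2:8][OH:5].Cc1cccc([C:3](C)=[O:9])c1`

What sits on the reacting atoms? C8 bears a methyl group, the oxygen O5 with its hydrogen H5, and the hydrogen H8. C3 bears a methyl group, the doubly bonded oxygen O9 and a benzene ring with a methyl group meta to it. The reaction as drawn is `C[CH2:8][OH:5].Cc1cccc([C:3](C)=[O:9])c1>>C[CH:8]=[O:5].Cc1cccc([C@@H:3](C)[OH:9])c1`. The step drawn here, read from left to right, is an uncatalysed transfer of two hydrogens from an alcohol to a carbonyl group. Which bonds must change? H8-C8 and O5-H5 break while H8-C3 and H5-O9 form. C8-O5 rises to a double bond and C3-O9 drops to a single bond.

How high should the climb be? The forecaster reasoned that only the arene and methyl substituents would polarise the carbonyl. The forecaster pictured both hydrogens moving in one cyclic transition state. The forecaster argued that two strong bonds to hydrogen would both be substantially weakened there. The forecaster judged that the arene would make C3 somewhat less electrophilic and that this would nudge the barrier up.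

Where should the step end? The forecaster reasoned that oxidising the primary alcohol to an aldehyde would cost more than reducing the aryl ketone would return. The forecaster thought that the ketone would be stabilised by an extra alkyl substituent and by conjugation with the arene, and that the aldehyde would have neither advantage, but was mistaken about the alkyl substituent, since each carbonyl carbon bears a single methyl group. The product complex should then lie above the reactant complex.

What has to be agreed before any number can answer? Here, unless something else is named, barriers are counted from the complex of the two partners and given in electronic energy, in the gas phase, at ωB97M-V/def2-TZVP//B3LYP-D3(BJ)/def2-SVP. For the height of the saddle point, the calculation arrives at a 38.1 kcal/mol barrier above the complex of the two partners, in electronic energy at ωB97M-V/def2-TZVP//B3LYP-D3(BJ)/def2-SVP in the gas phase. The blind forecast of 46.0 kcal/mol for the barrier in electronic energy above the complex of the two partners at ωB97M-V/def2-TZVP//B3LYP-D3(BJ)/def2-SVP in the gas phase lies 7.9 kcal/mol over the calculated value.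

What does that number leave out? Zero-point energy is the energy that a molecule keeps in its vibrations even at absolute zero. Counting it yields a 33.2 kcal/mol barrier above the complex of the two partners, in electronic energy with zero-point energy at ωB97M-V/def2-TZVP//B3LYP-D3(BJ)/def2-SVP in the gas phase. The next kind of energy yields a 32.3 kcal/mol barrier above the complex of the two partners, in enthalpy at ωB97M-V/def2-TZVP//B3LYP-D3(BJ)/def2-SVP in the gas phase. Then comes a 35.1 kcal/mol barrier above the complex of the two partners, in free energy (harmonic, 1 atm) at ωB97M-V/def2-TZVP//B3LYP-D3(BJ)/def2-SVP in the gas phase. A separate treatment of the low modes brings a 34.6 kcal/mol barrier above the complex of the two partners, in free energy (low modes after Grimme, 1 atm) at ωB97M-V/def2-TZVP//B3LYP-D3(BJ)/def2-SVP in the gas phase. Does the standard state matter? The other standard state brings a 34.6 kcal/mol barrier above the complex of the two partners, in free energy (low modes after Grimme, 1 M) at ωB97M-V/def2-TZVP//B3LYP-D3(BJ)/def2-SVP in the gas phase. Its harmonic partner is a 35.1 kcal/mol barrier above the complex of the two partners, in free energy (harmonic, 1 M) at ωB97M-V/def2-TZVP//B3LYP-D3(BJ)/def2-SVP in the gas phase.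

Does the height depend on the method applied to the structures? One set of structures, the saddle point and the minima on both sides as optimised at B3LYP-D3(BJ)/def2-SVP, gives a barrier in electronic energy above the complex of the two partners in the gas phase of 34.2 kcal/mol at B3LYP-D3(BJ)/def2-SVP, 40.1 kcal/mol at B3LYP/6-31G(d), 38.8 kcal/mol at M06-2X/6-31G(d), 37.1 kcal/mol at ωB97X-D/6-311+G(d,p) and 38.1 kcal/mol at ωB97M-V/def2-TZVP. Against the geometry's own level, from B3LYP-D3(BJ)/def2-SVP to B3LYP/6-31G(d)//B3LYP-D3(BJ)/def2-SVP the barrier, counted from the complex of the two partners, rises by 5.9 kcal/mol; both barriers are in electronic energy in the gas phase. Likewise, from B3LYP-D3(BJ)/def2-SVP to M06-2X/6-31G(d)//B3LYP-D3(BJ)/def2-SVP the barrier, counted from the complex of the two partners, rises by 4.6 kcal/mol; both barriers are in electronic energy in the gas phase. In the same way, from B3LYP-D3(BJ)/def2-SVP to ωB97X-D/6-311+G(d,p)//B3LYP-D3(BJ)/def2-SVP the barrier, counted from the complex of the two partners, rises by 2.9 kcal/mol; both barriers are in electronic energy in the gas phase.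

What of a surrounding medium? Going from the gas phase to a conductor-like polarizable continuum model of acetonitrile at B3LYP-D3(BJ)/def2-SVP, in electronic energy, moves the barrier, counted from the complex of the two partners, by 0.2 kcal/mol: the two values count as about the same. Likewise, going from the gas phase to the SMD (solvation model based on density) continuum model of acetonitrile at B3LYP-D3(BJ)/def2-SVP, in electronic energy, moves the barrier, counted from the complex of the two partners, by 0.5 kcal/mol: the two values count as about the same. For the other solvent, going from the gas phase to a conductor-like polarizable continuum model of toluene at B3LYP-D3(BJ)/def2-SVP, in electronic energy, moves the barrier, counted from the complex of the two partners, by 0.1 kcal/mol: the two values count as about the same. Its second model follows suit: going from the gas phase to the SMD (solvation model based on density) continuum model of toluene at B3LYP-D3(BJ)/def2-SVP, in electronic energy, moves the barrier, counted from the complex of the two partners, by 0.0 kcal/mol: the two values count as about the same.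

Where does the step lead? The path closes on a reaction energy that comes to 5.4 kcal/mol between the minima at the two ends of the path, in electronic energy at B3LYP-D3(BJ)/def2-SVP in the gas phase. The step ends with a reaction energy that comes to 3.1 kcal/mol between the minima at the two ends of the path, in electronic energy at ωB97M-V/def2-TZVP//B3LYP-D3(BJ)/def2-SVP in the gas phase. The blind forecast of 4.0 kcal/mol for the reaction energy in electronic energy between the minima at the two ends of the path at ωB97M-V/def2-TZVP//B3LYP-D3(BJ)/def2-SVP in the gas phase lies 0.9 kcal/mol over the calculated value and counts as a hit.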